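Question: for the methyl shift in `C=C=[N+]=C(C)N([CH2-])C`, what do the drawn structures say about the step, and how high is its barrier at each of three levels of theory?

Answer. Start with the groups around the reacting atoms in `C=[C:9]=[N+:6]=[C:5](C)[N:8]([CH2-:7])[CH3:4]`. N8 carries three carbon substituents: the methyl carbon C4, the methylene carbon C7 with its formal negative charge, and C5. C5 also bears a methyl group and is drawn with a double bond to N6, the atom with the formal positive charge. N6 is drawn with a second double bond to C9, and C9 continues into a terminal methylene group. The reactant is therefore an open chain with separated formal charges, and the chain places C9 three bonds away from N8.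

In the product `C=[C:9](/[N:6]=[C:5](/C)[N:8]=[CH2:7])[CH3:4]` both formal charges are gone. The methyl carbon has left nitrogen and sits on carbon: C4-N8 breaks and C4-C9 forms. The bond C7-N8 rises to a double bond, and C9-N6 drops to a single bond. One bond forms and one breaks, and the methyl group is the only group that changes its place.

Two things are open. How high is the saddle point of this methyl transfer above the reactant minimum? By how many kilocalories per mole does that height differ when other levels are applied to the same optimised structures?

For the convention, the level is B3LYP-D3(BJ)/def2-SVP in the gas phase and the energies are given in electronic energy, unless something else is named; a barrier is counted from the minimum at the reactant end of the path.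

For the methyl transfer, keeping the structures of the saddle point and of the minima on both sides as B3LYP-D3(BJ)/def2-SVP gave them, the barrier in electronic energy above the minimum at the reactant end of the path in the gas phase is 42.8 kcal/mol at B3LYP-D3(BJ)/def2-SVP, 43.7 kcal/mol at B3LYP/def2-SVP and 43.5 kcal/mol at ωB97M-V/def2-TZVP.

The reaction energies are a separate matter. For the methyl shift the calculation gives a -38.9 kcal/mol reaction energy in electronic energy between the minima at the two ends of the path at B3LYP-D3(BJ)/def2-SVP in the gas phase. The single points that come next yield a -38.6 kcal/mol reaction energy in electronic energy between the minima at the two ends of the path at B3LYP/def2-SVP//B3LYP-D3(BJ)/def2-SVP in the gas phase. The third set of single points returns a -49.0 kcal/mol reaction energy in electronic energy between the minima at the two ends of the path at ωB97M-V/def2-TZVP//B3LYP-D3(BJ)/def2-SVP in the gas phase.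

Now the shifts of the barrier, in the same order of levels. To begin, set against B3LYP-D3(BJ)/def2-SVP, B3LYP/def2-SVP//B3LYP-D3(BJ)/def2-SVP moves the barrier, counted from the minimum at the reactant end of the path, by 0.8 kcal/mol, which counts as about the same, both in electronic energy in the gas phase. Next, set against B3LYP-D3(BJ)/def2-SVP, ωB97M-V/def2-TZVP//B3LYP-D3(BJ)/def2-SVP moves the barrier, counted from the minimum at the reactant end of the path, by 0.7 kcal/mol, which counts as about the same, both in electronic energy in the gas phase.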